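`COc1ccc([C:7]2=[CH:9][C:3](=O)[C@@H:1]2C)cc1`

Start with the ring: four carbons, C1, C3, C7 and C9. C3 is the ketone carbon and carries the oxygen. C1, next to it, carries a methyl group and a hydrogen. C7 carries the para-methoxyphenyl group, and C9, which sits between C7 and C3, carries a hydrogen. C7 and C9 share the ring's double bond.

The reaction as drawn is `COc1ccc([C:7]2=[CH:9][C:3](=O)[C@@H:1]2C)cc1>>COc1ccc(/[C:7]([CH:9]=[C:3]=O)=[CH:1]\C)cc1`. The step drawn here, read from left to right, is an electrocyclic ring opening of a cyclobutenone to a vinylketene.

Reading the two sides against each other, C3-C1 breaks, C3-C9 rises to a double bond, C7-C1 rises to a double bond, and C9-C7 drops to a single bond.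

A chemist planning around this ring has plain questions. How high is the barrier to this opening? Which number gets quoted, when one saddle point can be given in several kinds of energy? And where does the count start?

The setting, unless another is named: electronic energy, ωB97M-V/def2-TZVP//B3LYP-D3(BJ)/def2-SVP, the gas phase; a barrier is measured from the reactant at its lowest located minimum. On that footing the ring opening faces a 28.2 kcal/mol barrier at ωB97M-V/def2-TZVP//B3LYP-D3(BJ)/def2-SVP in the gas phase, in electronic energy, above the reactant at its lowest located minimum.

Now take the kinds of energy one at a time. Zero-point energy goes in next, and the ring opening then faces a 26.4 kcal/mol barrier at ωB97M-V/def2-TZVP//B3LYP-D3(BJ)/def2-SVP in the gas phase, in electronic energy with zero-point energy, above the reactant at its lowest located minimum. Enthalpy comes after that, with a 26.4 kcal/mol barrier at ωB97M-V/def2-TZVP//B3LYP-D3(BJ)/def2-SVP in the gas phase, in enthalpy, above the reactant at its lowest located minimum. The free energy brings a 26.4 kcal/mol barrier at ωB97M-V/def2-TZVP//B3LYP-D3(BJ)/def2-SVP in the gas phase, in free energy (harmonic, 1 atm), above the reactant at its lowest located minimum. Giving the low modes their own treatment brings a 26.3 kcal/mol barrier at ωB97M-V/def2-TZVP//B3LYP-D3(BJ)/def2-SVP in the gas phase, in free energy (low modes after Grimme, 1 atm), above the reactant at its lowest located minimum.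

The standard state fixes the concentration at which each species is taken when its free energy is counted. Changing it gives a 26.4 kcal/mol barrier at ωB97M-V/def2-TZVP//B3LYP-D3(BJ)/def2-SVP in the gas phase, in free energy (harmonic, 1 M), above the reactant at its lowest located minimum. With the low-mode treatment, the same change gives a 26.3 kcal/mol barrier at ωB97M-V/def2-TZVP//B3LYP-D3(BJ)/def2-SVP in the gas phase, in free energy (low modes after Grimme, 1 M), above the reactant at its lowest located minimum. Taken at the geometry level by itself, the barrier, counted from the reactant at its lowest located minimum, falls by 1.8 kcal/mol when free energy (harmonic, 1 M) takes the place of electronic energy at B3LYP-D3(BJ)/def2-SVP in the gas phase.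

One choice remains: where the count begins. So far every barrier has started from the reactant at its lowest located minimum. The path also has a minimum of its own at the reactant end, and from there the ring opening faces a 28.0 kcal/mol barrier at ωB97M-V/def2-TZVP//B3LYP-D3(BJ)/def2-SVP in the gas phase, in electronic energy, above the minimum at the reactant end of the path.

And where does the step lead? The opening ends with a reaction energy of 4.3 kcal/mol at ωB97M-V/def2-TZVP//B3LYP-D3(BJ)/def2-SVP in the gas phase, in electronic energy, between the minima at the two ends of the path. The geometry level gives a reaction energy of 3.8 kcal/mol at B3LYP-D3(BJ)/def2-SVP in the gas phase, in electronic energy, between the minima at the two ends of the path.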